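How high is the barrier for the motion in this molecule? Look at the drawing before you reach for any energy. `C1[C@H:2]([N:4](S(c2ccc(cc2)C)(=O)=O)C[C@@H]1O)[C:1](=[O:5])[NH:3][c:7]1sc2c([n:6]1)cccc2` The step is a rotation around the carbon-nitrogen bond of an N-aryl amide. The axis is C1-N3. At its one end, C1 carries O5 and C2; at its other end, N3 carries H3 and C7. C2 belongs to a five-membered ring that also holds N4, and N4 bears a sulfonyl group linked to a benzene ring with a methyl group opposite the sulfur. A hydroxyl group sits on the ring carbon opposite the N4-C2 bond. C7 belongs to a benzothiazole: it lies between the ring sulfur and N6, and a benzene ring is fused to the far edge. The origin of the structures and energies is OrbMol v2 (a neural network potential).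

The drawing leaves four things open. Which group takes the side of O5 at each end of the motion? Does the length of C1-N3 change? Does N3 keep its shape? Do the groups on C1 and N3 stay put?

Begin with the two ends. The side of O5 is held by C7 in the first minimum and by H3 in the second minimum. Now follow the torsions across the axis, first the one counted to H3, then the one counted to C7. The torsion angle O5-C1-N3-H3 is about 175° in the first minimum, 58° in the transition state and about 5° in the second minimum. At the transition state the torsion O5-C1-N3-C7 comes to -73°; it is about 0° in the first minimum and about -150° in the second minimum. At the saddle point C7 and H3 straddle the carbonyl plane and lean toward O5. Now take the axis itself. In the first minimum C1-N3 is 1.37 Å, at the transition state 1.45 Å, in the second minimum 1.38 Å. What about N3? The sum of the three bond angles at N3 reads about 340° in the transition structure, against 360° in the first minimum and 356° in the second minimum. And the neighbouring groups? A turn about C2-C1 comes with the motion. At the saddle point the torsion N4-C2-C1-O5 comes to 15°; it is about -30° in the first minimum and about 50° in the second minimum. A turn about N3-C7 comes with the motion. The tilt about N3-C7, counted from flat, reads about 25° at the transition state, against about 0° in the first minimum and about 50° in the second minimum.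

Keep one limit of this walk in mind. Just one of the two ways over the top was computed. Where do the energies get their footing? OrbMol v2 was fitted to ωB97M-V in def2-TZVPD. Now return to the opening question. The measure is gas-phase electronic energy, from the first minimum. From there the molecule faces a climb of 18.6 kcal/mol to the saddle point. The path was followed from a single initial conformer. The second minimum sits behind a return barrier of 3.5 kcal/mol. Counted from the start, the final form is 15.1 kcal/mol higher.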